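Which groups sit on the reacting atoms in `C[CH:7]=[CH2:1].FC(F)(F)c1cccc([C:4](=[O:10])[O:5][OH:6])c1>>C[C@@H:7]1[CH2:1][O:6]1.FC(F)(F)c1cccc([C:4]([OH:10])=[O:5])c1`? C7 of the double bond carries a methyl group, and C1 is a bare methylene end. In the peracid, C4 carries the aromatic ring, the carbonyl oxygen O10 and the peroxide oxygen O5. O6 stands next to O5 and holds H6, and the ring bears a trifluoromethyl group.

As drawn, from left to right, this step is an epoxidation of an alkene by a peracid (the Prilezhaev reaction).

Which bonds must change? C1-O6, C7-O6 and H6-O10 form, while O6-H6 and O6-O5 break. C1-C7 drops to a single bond, O5-C4 rises to a double bond, and C4-O10 drops to a single bond.

What might one expect from these groups? The forecaster reasoned that the methyl group on C7 would make the double bond a better donor to the peroxide bond. It reasoned that the trifluoromethyl group would stabilise the carboxylate character building on O5. The forecaster thought both effects should lower the barrier. The forecaster expected H6 to stay on O6 at the saddle point, and it reasoned that O6-O5 should change before H6-O10. The forecaster reasoned that the strong exothermicity would pull the transition state towards the reactant side, but it judged that the bond reorganisation there would make it central. The forecaster expected a single saddle with no shoulder and no hidden intermediate, so it concluded that the path would run in one stage.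

Turning to the calculation, here the level is B3LYP-D3(BJ)/def2-SVP in the gas phase, energies are told in electronic energy and a barrier is measured from the complex of the two partners, save where something else is named. By bond order is meant the Wiberg bond order in the IAO basis.

Where does the transition state lie? 40% of the stretch of the path in which the bonds change lies before the transition state. The atoms to watch are O6, C1, C7 and O5: the point at 40% of the stretch of the path in which the bonds change has an electronic energy at B3LYP-D3(BJ)/def2-SVP in the gas phase of 16.9 kcal/mol above the complex of the two partners, with 2.06 Å for C1-O6 (bond order 0.33), 2.12 Å for C7-O6 (0.27), 1.63 Å for H6-O10 (0.15), 1.01 Å for O6-H6 (0.71), 1.82 Å for O6-O5 (0.53).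

How far have the bonds come there? The blind forecast that the transition state would be central does not hold: early or late is judged here by the bond orders: on average the several forming and breaking bonds have come 27% of their way at the transition state (early under 40%, late over 60%), which makes it early; the place on the way, in per cent of the stretch, is a second measure. Of the two new bonds on O6, at the transition state, C1-O6 and C7-O6 are about equally far along. On the carbon side, at the transition state, C1-O6 is further along than H6-O10.

How high is the barrier? The calculation gives a barrier of 25.3 kcal/mol at ωB97M-V/def2-TZVP//B3LYP-D3(BJ)/def2-SVP in the gas phase, in electronic energy, above the complex of the two partners. The path itself carries a barrier of 16.9 kcal/mol at B3LYP-D3(BJ)/def2-SVP in the gas phase, in electronic energy, above the complex of the two partners. The blind forecast of 15.0 kcal/mol for the barrier in electronic energy above the complex of the two partners at B3LYP-D3(BJ)/def2-SVP in the gas phase turned out 1.9 kcal/mol too low, which counts as a hit.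

Do the bonds change together or one after the other? The blind forecast that O6-O5 would change before H6-O10 along the path holds: along the path H6-O10 lags behind O6-O5. O6-O5 is half changed at 43% of the stretch of the path in which the bonds change, and H6-O10 is half changed at 85% of that stretch. The next atom to look at is H6. Along the path H6-O10 and O6-H6 change together.

Then O6-H6 and H6-O10 are the bonds to look at: the point at 99% of the stretch of the path in which the bonds change has an electronic energy at B3LYP-D3(BJ)/def2-SVP in the gas phase of 29.2 kcal/mol below the complex of the two partners, with 1.54 Å for C1-O6 (bond order 0.89), 1.63 Å for C7-O6 (0.82), 1.05 Å for H6-O10 (0.66), 1.54 Å for O6-H6 (0.19), 2.29 Å for O6-O5 (0.02).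

The point at 99% of that stretch is not the path's end: its energy stands 31.0 kcal/mol above the minimum at the product end of the path. The step comes with a reaction energy of -60.2 kcal/mol at B3LYP-D3(BJ)/def2-SVP in the gas phase, in electronic energy, between the minima at the two ends of the path.

How many stages does the path have? The blind forecast that the path would run in one stage holds: the path runs in one stage.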